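`N#Cc1cccc([C:4]#[N+:3][O-:7])c1.C[C:8]#[C:5]Br`

What does swapping the bromo group for a methylthio group do to this ring-forming step?

Start with the one thing that differs, the group on C5. The bromo member runs as `N#Cc1cccc([C:4]#[N+:3][O-:7])c1.C[C:8]#[C:5]Br>>C[c:8]1[o:7][n:3][c:4](-c2cccc(C#N)c2)[c:5]1Br`. The methylthio member keeps the same first partner, `N#Cc1cccc(C#[N+][O-])c1`, and brings `CC#CSC` in place of `CC#CBr`.

Now look at where that group sits. C5 is one end of the triple bond in the small partner, with C8 and its methyl group at the other end. C4 of the first partner joins C5, and O7 joins C8. Two bonds form, C4-C5 and O7-C8, and a five-membered ring closes. The varied group stands directly on an atom that gains a bond.

That placement opens several questions. How high is the barrier in each member? How far has each new bond come at the transition state? What charge sits on each carbon of the former triple bond? Where does the step end?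

Take the barrier to begin with. The level is ωB97M-V/def2-TZVP//B3LYP-D3(BJ)/def2-SVP in the gas phase, the energies are given in electronic energy and a barrier is counted from the separated molecules, unless something else is named. In this pair, going from the bromo member to the methylthio member lowers the barrier in electronic energy above the separated molecules at ωB97M-V/def2-TZVP//B3LYP-D3(BJ)/def2-SVP in the gas phase by 1.5 kcal/mol, from 15.1 kcal/mol to 13.6 kcal/mol.

Next, go to the transition states and look at them one member beside the other. By bond order is meant the Wiberg bond order in the IAO basis, by charge the IAO charge, at B3LYP-D3(BJ)/def2-SVP. The bond that reaches the substituted carbon is C4-C5, and the bond at the other carbon is O7-C8. How far has each come in the two members, and how do the charges on C4 and O7 compare? The two members are about the same in the share of its change in bond order that C4-C5 has made, the share of its change in bond order that O7-C8 has made, the charge on C4 and the charge on O7, all at the transition state. As for the place along the path, the transition state is early in both members.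

Turn then to the carbons of the former triple bond. The substituted carbon carries a charge of -0.24 e on C5 at the transition state of the bromo member, set beside a charge of -0.26 e on C5 at the transition state of the methylthio member. Its neighbour across that triple bond is C8, and there the charge on C8 at the transition state of the bromo member, 0.02 e, is more positive than that at the transition state of the methylthio member, -0.01 e.

The remaining question about the structures is where the step ends, at the ring product. The reaction energy in electronic energy between the separate, relaxed molecules of the two sides at ωB97M-V/def2-TZVP//B3LYP-D3(BJ)/def2-SVP in the gas phase for the bromo member, -88.9 kcal/mol, is lower than that for the methylthio member, -86.5 kcal/mol.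

One thing is left for you to judge: how far the effect on the barrier hangs on the method. Alongside the pair of barriers from before, the barrier in electronic energy above the separated molecules at B3LYP-D3(BJ)/def2-SVP in the gas phase for the bromo member, 11.3 kcal/mol, is higher than that for the methylthio member, 9.7 kcal/mol.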